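Take the groups as you see them drawn: a tert-butoxy group on a methylene carbon, that methylene carbon on a carbonyl carbon, and that carbonyl carbon on an azide chain. Here is the reaction, with its labels: `CC(C)(C)O[CH2:9][C:2](=O)[N:1]=[N+:4]=[N-:5]>>CC(C)(C)O[CH2:9][N:1]=[C:2]=O.[N:4]#[N:5]`. As drawn, from left to right, this step is a Curtius rearrangement.

What does each reacting atom carry in the acyl azide `CC(C)(C)O[CH2:9][C:2](=O)[N:1]=[N+:4]=[N-:5]`? C9 is the methylene carbon: it bears two hydrogens, the ether oxygen of the tert-butoxy group, and C2. C2 is the carbonyl carbon, with its oxygen held by a double bond, C9 on one side and N1 on the other. N1 opens the chain of three nitrogens, N1, N4 and N5, drawn with double bonds between them. N4 carries a formal positive charge and N5 a formal negative charge.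

Which bonds have to change? Set the two sides against each other and you see that C9 has a new partner. C9-C2 breaks and C9-N1 forms, so the methylene carbon, with its tert-butoxy group, now stands on nitrogen. N1-N4 breaks as well, and the chain comes apart there. N4-N5 rises to a triple bond, and those two atoms leave as dinitrogen, `N#N`. And the carbonyl oxygen? It stays on C2, and the tert-butoxy group keeps all its bonds. C2-N1 rises to a double bond, which gives C2 two double bonds, one to N1 and one to its oxygen, in the isocyanate `CC(C)(C)OCN=C=O`. The formal charges of the reactant are gone on the right-hand side.

Both barriers are electronic energies in the gas phase, counted from the reactant at its lowest located minimum, on geometries from B3LYP-D3(BJ)/def2-SVP. Between B3LYP/def2-SVP and B3LYP-D3(BJ)/def2-SVP this step's barrier moves by -0.1 kcal/mol: from 35.1 kcal/mol to 35.0 kcal/mol. Over 203 steps of the class, computed alike, that change has a median of +0.3 kcal/mol; its middle eight tenths run from -0.2 kcal/mol to +0.6 kcal/mol: this step lies inside that span. Between B3LYP/def2-SVP and B3LYP-D3(BJ)/def2-SVP the class's median move is small, +0.3 kcal/mol: on a next step of this class computed alike it is the allowance that counts: 0.5 kcal/mol around the barrier at B3LYP/def2-SVP with the median added, as in eight of ten or more of these steps. Tried on this step: 35.4 kcal/mol expected, 35.0 kcal/mol found at B3LYP-D3(BJ)/def2-SVP: off by 0.4 kcal/mol, inside the allowance.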